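`COC(=O)[C:8]1=[C:1](c2cc(F)cc(F)c2)[C@H:7]2O[C@@H:2]1[CH:5]=[CH:3]2`

The bonds that have to be broken are C7-C1 and C2-C8, and no bond has to be made between atoms that are unbonded in the reactant: `COC(=O)[C:8]1=[C:1](c2cc(F)cc(F)c2)[C@H:7]2O[C@@H:2]1[CH:5]=[CH:3]2>>COC(=O)[C:8]#[C:1]c1cc(F)cc(F)c1.o1[cH:7][cH:3][cH:5][cH:2]1`.

The step drawn here, read from left to right, is a retro-Diels-Alder loss of an alkyne from a 7-oxanorbornadiene to a furan.

The reactant is a single bicyclic molecule with C7 and C2 as its bridgeheads. Three bridges join these two carbons: the oxygen atom, the alkene carbons C1 and C8, and the alkene carbons C3 and C5. Each bridgehead carries one hydrogen and is bonded to the bridging oxygen; C7 is also bonded to C1 and C3, and C2 to C8 and C5. C8 carries the methyl ester group through its carbonyl carbon. C1 carries a difluorophenyl group, with both fluorines meta to the ring carbon bonded to C1. C3 and C5 each carry one hydrogen. No atom on either side bears a formal charge.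

The product side consists of two separate molecules. One is the alkyne, in which C8-C1, a double bond in the reactant, is a triple bond between the carbons bearing the ester and the difluorophenyl group. The other is furan, a five-membered ring made up of the oxygen, C7, C3, C5 and C2. In this ring, C7-C3 rises to a double bond, C5-C2 rises to a double bond, and C3-C5 drops to a single bond.

The geometries come from B3LYP-D3(BJ)/def2-SVP and stay the same at both levels; all energies are electronic energies in the gas phase; a reaction energy is the difference between the separate, relaxed molecules of the two sides.

This step's reaction energy is 15.1 kcal/mol at M06-2X/def2-TZVP and 20.1 kcal/mol at ωB97M-V/def2-TZVP: the reaction energy shifts by +5.0 kcal/mol.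

Over 242 counted steps of this class, the shift has a median of +4.5 kcal/mol, eight of ten from +3.7 kcal/mol to +5.5 kcal/mol; this step is among those counted and lies inside that span.

With a further step of this class in hand, the reaction energy at ωB97M-V/def2-TZVP is estimated as the one at M06-2X/def2-TZVP plus 4.5 kcal/mol, with a margin of 1.0 kcal/mol, as far as that span reaches from the median; the margin tells how well the one level can stand in for the other in this class, not how accurate either is.

Worked on this step, 15.1 kcal/mol plus 4.5 kcal/mol makes 19.6 kcal/mol; the value computed at ωB97M-V/def2-TZVP is 20.1 kcal/mol; the two values lie 0.5 kcal/mol apart, inside the margin.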